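Exam question: trace the reaction `C[C:5]1=[N+:6]([O-:3])CCC1.C/[CH:7]=[CH:4]/[N+](=O)[O-]>>C[C@:5]12CCC[N:6]1[O:3][C@@H:7](C)[C@@H:4]2[N+](=O)[O-]` along its path and state the height of its barrier.

Answer: two bonds have to be made, C5-C4 and O3-C7. Nothing in the drawing breaks; C5-N6 drops to a single bond, and C4-C7 drops to a single bond. As drawn, from left to right, this step is a 1,3-dipolar cycloaddition of a nitrone to an alkene.

The first partner, `C[C:5]1=[N+:6]([O-:3])CCC1`, is a five-membered ring with a methyl group on one ring carbon. In it C5 bears that methyl group and is double-bonded to N6; N6 carries the positive formal charge and is bonded to O3, which carries the negative one. Three methylene groups close the ring from N6 back to C5. The second partner, `C/[CH:7]=[CH:4]/[N+](=O)[O-]`, has a carbon-carbon double bond between C7, which bears a methyl group, and C4, which bears the nitro group. So O3 is to join the methyl-bearing carbon C7, and C4, the carbon with the nitro group, is to join the ring carbon C5. The product, `C[C@@H:7]1[O:3][N:6]2CCC[C@:5]2(C)[C@H:4]1[N+](=O)[O-]`, holds two five-membered rings that share one bond. C5, N6, O3, C7 and C4 make up the new ring, and C5, C7 and C4 are stereocentres as drawn. In the product, N6 and O3 carry no formal charge. The transition state on this path has the exo shape, with the nitro group as reference group.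

The setting, unless another is named: electronic energy, B3LYP-D3(BJ)/def2-SVP, the gas phase, with a barrier measured from the complex of the two partners. By bond order is meant the Wiberg bond order in the IAO basis. The atoms to watch are C5 and C4 on one side, and O3 and C7 on the other. 1% of the way along the stretch of the path in which the bonds change, the electronic energy at B3LYP-D3(BJ)/def2-SVP in the gas phase lies 5.2 kcal/mol above the complex of the two partners; C5-C4 measures 2.89 Å (bond order 0.03), O3-C7 measures 2.46 Å (0.09).

Where does the transition state lie? The transition state lies at 55% of the stretch of the path in which the bonds change. How high is the barrier? The calculation gives a 17.3 kcal/mol barrier at B3LYP-D3(BJ)/def2-SVP in the gas phase, in electronic energy, above the complex of the two partners. Beside it stands a 17.7 kcal/mol barrier at ωB97M-V/def2-TZVP//B3LYP-D3(BJ)/def2-SVP in the gas phase, in electronic energy, above the complex of the two partners. How far have the two forming bonds come at that point? Early or late is judged here by the bond orders: on average the two forming bonds have come 45% of their way at the transition state (early under 40%, late over 60%), which makes it central; the place on the way, in per cent of the stretch, is a second measure. Along the path the bonds change in one stage.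

Look once more at C5-C4 and O3-C7. 76% of the way along the stretch of the path in which the bonds change, the electronic energy at B3LYP-D3(BJ)/def2-SVP in the gas phase lies 11.3 kcal/mol above the complex of the two partners; C5-C4 measures 2.06 Å (bond order 0.57), O3-C7 measures 1.58 Å (0.79). The point at 76% of that stretch is not the path's end: its energy stands 19.9 kcal/mol above the minimum at the product end of the path. The step has a reaction energy of -8.6 kcal/mol at B3LYP-D3(BJ)/def2-SVP in the gas phase, in electronic energy, between the minima at the two ends of the path.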